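I read the drawn step: `c1[c:2]c(c(cc1N/C(=N/[C@H](c1ccc(cc1)F)C)S)OCC)N(C[CH:1]=[CH2:9])C(c1c(cccc1)F)=O>>C[C@@H](c1ccc(cc1)F)/N=C(/Nc1cc(c2[c:2]([C@H:1]([CH2:9])CN2C(=O)c2ccccc2F)c1)OCC)S`. C2 is a ring carbon with an open valence. Its ring neighbour carries the nitrogen. That nitrogen bears the allyl group and a fluorobenzoyl group. The ethoxy group sits on the next ring carbon beyond it. C1 is the inner alkene carbon of the allyl group, and C9 is its methylene end.

The change drawn is an attack of an aryl radical on an allyl group that closes a five-membered ring. C1-C2 forms. C9-C1 turns into a single bond. In the product the open valence sits on C9.

Before any numbers, the forecaster reasoned that the aryl radical would be very reactive. It expected a strongly exothermic closure, so the transition state should come early. It reasoned that the forming bond would then be long. The forecaster thought that the ring tether would make that bond slightly shorter than in intermolecular additions. It reasoned that freezing the allyl rotors would add a free energy cost to the electronic barrier.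

The alkene shows C9-C1 measuring 1.32 Å at the reactant end of the path. Now the transition state. The calculation gives a C1-C2 distance of 2.28 Å in the transition state, with C9-C1 measuring 1.35 Å at the saddle beside it. The guess of 2.29 Å for C1-C2 lay 0.01 Å too long. I move to the product. It has C1-C2 of length 1.52 Å at the path's product end and C9-C1 at 1.48 Å at the product end of the path.

How high is the step? The scale is gas-phase free energy (1 atm, 298 K, Grimme's treatment of low modes), from the minimum on the reactant side. The source of the energies and coordinates is a neural network potential named OrbMol v2. I get a barrier of 4.7 kcal/mol. On the height, the blind guess of 7.0 kcal/mol for the barrier proved 2.3 kcal/mol too high. Where does the step end? I land on a reaction energy of -30.1 kcal/mol from the first minimum to the last. The path was traced from a single starting conformer. The potential stands in for ωB97M-V in def2-TZVPD.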